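I start at the reactant end of the path, where every bond is still as drawn on the left. The reaction is `COC(=O)[CH:9]=[N+:8]=[N-:7].c1cc([C:5]#[CH:2])co1>>COC(=O)[C@H:9]1[N:8]=[N:7][CH:2]=[C:5]1c1ccoc1`. I take the left side apart. The diazo compound is `COC(=O)[CH:9]=[N+:8]=[N-:7]`. C9 carries one hydrogen and the ester group. C9 is double bonded to N8, and N8 is double bonded to N7. N8 has the formal plus charge, N7 the formal minus charge. The alkyne is `c1cc([C:5]#[CH:2])co1`. C5 carries the furan ring. C2 carries the terminal hydrogen. C5-C2 is a triple bond.

Now the right side, `COC(=O)[C@H:9]1[N:8]=[N:7][CH:2]=[C:5]1c1ccoc1`. I walk round the new ring: C9, N8, N7, C2, C5, and back to C9. That makes five atoms. Two bonds form, C9-C5 and N7-C2. C9-N8 drops to a single bond. C5-C2 is a double bond on this side. C9 keeps its hydrogen and its ester group, and C5 keeps the furan ring. I note C9 and C5 as one pair, N7 and C2 as the other. Those two pairs are what I follow from here on.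

As drawn, from left to right, this step is a 1,3-dipolar cycloaddition of a diazo compound to an alkyne.

I fix my terms now, then I walk the path. Here the level is B3LYP-D3(BJ)/def2-SVP in the gas phase, energies are told in electronic energy and a barrier is measured from the complex of the two partners, save where something else is named. By bond order is meant the Wiberg bond order in the IAO basis. The path runs in one stage.

At the transition state the reacting atoms form a ring of five atoms. Where does the transition state lie? The transition state lies at 35% of the stretch of the path in which the bonds change. I read the two new bonds there, C9-C5 and N7-C2. 35% of the way along the stretch of the path in which the bonds change, the electronic energy at B3LYP-D3(BJ)/def2-SVP in the gas phase lies 23.5 kcal/mol above the complex of the two partners; C9-C5 measures 2.32 Å (bond order 0.29), N7-C2 measures 2.15 Å (0.33). How high is the barrier? The calculation gives a barrier of 23.5 kcal/mol at B3LYP-D3(BJ)/def2-SVP in the gas phase, in electronic energy, above the complex of the two partners, and beside it stands a barrier of 26.5 kcal/mol at ωB97M-V/def2-TZVP//B3LYP-D3(BJ)/def2-SVP in the gas phase, in electronic energy, above the complex of the two partners. How far have the bond changes come at this saddle point? Judged by how far the bond changes have come at the transition state, 29% on average (under 40% early, over 60% late), the transition state is early; the per cent of the stretch says where it lies on the way, which is another measure.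

I check the ester group on C9 at the same structure. The shape is s-cis: the carbonyl group on C9 has its oxygen on the same side of its bond to C9 as the double bond C9-N8.

I go on along the path and look again at C9-C5 and N7-C2. 99% of the way along the stretch of the path in which the bonds change, the electronic energy at B3LYP-D3(BJ)/def2-SVP in the gas phase lies 29.1 kcal/mol below the complex of the two partners; C9-C5 measures 1.61 Å (bond order 0.95), N7-C2 measures 1.50 Å (1.05). From the point at 99% of that stretch the energy has 10.8 kcal/mol yet to fall to the minimum at the product end of the path. The step has a -39.9 kcal/mol reaction energy at B3LYP-D3(BJ)/def2-SVP in the gas phase, in electronic energy, between the minima at the two ends of the path.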